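Start with what sits on the reacting atoms in `[CH:8]#[N+:6][NH-:1].COC(=O)O[CH:5]=[CH2:4]>>COC(=O)O[C@@H:5]1[CH:8]=[N:6][NH:1][CH2:4]1`. The first molecule is a chain of three atoms, C8, N6 and N1. C8 carries one hydrogen and nothing else, N6 carries the formal plus charge and no hydrogen, and N1 carries the formal minus charge and one hydrogen. Neither end of the chain has a substituent other than that hydrogen. The second molecule is vinyl methyl carbonate: C5 is the alkene carbon with one hydrogen and the oxygen of the methyl carbonate group, and C4 is the methylene end.

The step drawn here, read from left to right, is a 1,3-dipolar cycloaddition of a nitrile imine to an alkene.

The ends of the three-atom chain are C8 and N1, and the ends of the alkene are C5 and C4. Two bonds form, and the labels say which atoms pair up: C8-C5 and N1-C4. The carbon end of the chain bonds to the alkene carbon that holds the carbonate oxygen, and the nitrogen end bonds to the methylene end. C5-C4 drops to a single bond. C8-N6 is drawn as a triple bond on the left and as a double bond on the right. At the saddle point the reacting atoms C8, N6, N1, C4 and C5 form a ring of five atoms. The methyl carbonate group is drawn the same on both sides, and none of its bonds is among those that change.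

New on the right is a five-membered ring with two nitrogens next to each other, and the formal charges are gone. C5 is now a stereocentre as drawn, bearing its hydrogen and the carbonate oxygen. C8 keeps its hydrogen, N6 bears no hydrogen, N1 is a neutral nitrogen with its hydrogen, and C4 is a ring methylene.

Counted from the separated molecules; in this class two molecules meet at the saddle point; all at B3LYP-D3(BJ)/def2-SVP, geometries and harmonic frequencies too, as ideal gases at 298.15 K and 1 atm each. A Gibbs free energy of activation adds to the electronic barrier the changes in zero-point energy, thermal enthalpy and, times minus the temperature, entropy. In electronic energy 6.2 kcal/mol, in free energy 19.9 kcal/mol: this reaction's correction comes to +13.7 kcal/mol. The entropy term alone comes to +12.9 kcal/mol: at the saddle point two molecules move as one unit, and free motion has turned into vibration. In the 176 reactions counted for this class the median correction is +13.2 kcal/mol, four in five from +12.5 kcal/mol to +14.3 kcal/mol; here it lies inside that range. What to try on a further reaction of the class: add 13.2 kcal/mol, allow a margin of 1.1 kcal/mol; at least four cases in five stayed inside that. Here: 19.4 kcal/mol by the sum, 19.9 kcal/mol by the calculation: 0.5 kcal/mol apart, inside the margin.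

How often such an estimate holds was counted on some computed cases of the class; for further cases it may hold less often.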